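In `C[C@]1(C(F)(F)F)C[C@@H:8]2[CH:6]=[N:1][C@@:3]1(C)[N:2]=[N:7]2>>C[C@]1(C(F)(F)F)C[CH:8]=[CH:6][N:1]=[C:3]1C.[N:7]#[N:2]`, C3 carries a methyl group and C8 a hydrogen atom, and the ring carbon next to C3 bears a further methyl group and a trifluoromethyl group.

As drawn, from left to right, this step is a retro-Diels-Alder loss of dinitrogen from the bicyclic adduct of an azine and an alkene.

How is the reactant `C[C@@:3]12[N:1]=[CH:6][C@@H:8](C[C@]1(C)C(F)(F)F)[N:7]=[N:2]2` built? C3 and C8 are its bridgeheads, and three bridges of two atoms each join them. One bridge is N2-N7, drawn double, with N2 on C3 and N7 on C8. Another is C6-N1, also drawn double, with N1 on C3 and C6 on C8. The third runs from the substituted carbon on C3 through a methylene group to C8.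

Which bonds are lost? C3-N2 breaks and N7-C8 breaks. N2-N7 rises to a triple bond, and these two atoms leave as dinitrogen.

What is new in `C[C:3]1=[N:1][CH:6]=[CH:8]C[C@]1(C)C(F)(F)F`? It is a six-membered ring with one nitrogen atom. C3-N1 rises to a double bond, C8-C6 rises to a double bond, and C6-N1 drops to a single bond.

On geometries from B3LYP-D3(BJ)/def2-SVP throughout: electronic energies in the gas phase, with barriers from the reactant at its lowest located minimum. At M06-2X/def2-TZVP this step's barrier is 8.1 kcal/mol, at ωB97M-V/def2-TZVP 9.6 kcal/mol: a move by +1.5 kcal/mol. Among the 376 steps of its class computed alike the median move is +1.3 kcal/mol; between +1.2 kcal/mol and +1.5 kcal/mol lie eight of ten: this step lies at the upper edge of that span. Take the barrier at M06-2X/def2-TZVP of a next step computed alike and add the median of its class; the barrier at ωB97M-V/def2-TZVP should lie within 0.2 kcal/mol of that: eight of ten or more of the counted steps lay inside. Left as it stands, this step's 8.1 kcal/mol at M06-2X/def2-TZVP lies 1.5 kcal/mol from its barrier at ωB97M-V/def2-TZVP; adding the median gives 9.4 kcal/mol and leaves 0.2 kcal/mol: within the allowance. This step belongs to the 376 steps counted.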